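`COC(=O)[C:2](C)=[N+:9]=[N-:4].COC[N:6]=[CH2:1]`

Study notes, for later me. The ring to keep in mind: C2, N9, N4, N6 and C1 are the reacting atoms, and they form a ring of five atoms in which the bonds change. The reaction as drawn is `COC(=O)[C:2](C)=[N+:9]=[N-:4].COC[N:6]=[CH2:1]>>COC[N:6]1[N:4]=[N:9][C@:2](C)(C(=O)OC)[CH2:1]1`.

The step drawn here, read from left to right, is a 1,3-dipolar cycloaddition of a diazo compound to an imine.

Left side of the arrow. C2 carries a methyl group and the ester group and is drawn double to N9, which bears a formal plus charge. N4, the outer nitrogen of the diazo unit, bears a formal minus charge. In the imine, C1 is a methylene end drawn double to N6, and N6 carries the methoxymethyl group.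

Right side of the arrow. C2 is bonded to C1 and N4 is bonded to N6, so a ring closes, with N9 and N4 joined by a double bond. The formal charges are gone on this side. C2 has four neighbours now: the methyl carbon, the ester carbon, N9 and C1, and it is drawn as a stereocentre.

Bookkeeping: two bonds form, C2-C1 and N4-N6. In the same step C2-N9 drops to a single bond, and C1-N6 drops to a single bond. N9-N4 is drawn double on both sides of the arrow. One shape detail: the transition state is s-trans, with the oxygen of the carbonyl group on C2 on the side of its bond to C2 away from the double bond C2-N9.

That is all the drawing gives. Still open: where the saddle point stands on the path, how high it is, and what the distances look like along the way.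

For the energies, what follows is electronic energy at B3LYP-D3(BJ)/def2-SVP in the gas phase wherever nothing else is named, with each barrier counted from the complex of the two partners. For the bonds, the charges are IAO charges and the bond orders are of Wiberg's kind, in the IAO basis.

Now along the path, from the reactant end. The pairs to read are C2 with C1 and N4 with N6, and at 2% of the stretch of the path in which the bonds change the electronic energy at B3LYP-D3(BJ)/def2-SVP in the gas phase is 11.7 kcal/mol above the complex of the two partners, with C2-C1 at 2.56 Å (bond order 0.07), N4-N6 at 2.57 Å (0.04).

Where does the transition state lie? The transition state lies at 41% of the stretch of the path in which the bonds change, and judged by how far the bond changes have come, the transition state is early.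

How high does the saddle point stand? The climb comes out as a barrier of 25.6 kcal/mol in electronic energy above the complex of the two partners at B3LYP-D3(BJ)/def2-SVP in the gas phase. Beside it stands a barrier of 25.4 kcal/mol in electronic energy above the complex of the two partners at ωB97M-V/def2-TZVP//B3LYP-D3(BJ)/def2-SVP in the gas phase. The path runs in one stage.

C2-C1 and N4-N6 are the bonds to read again, and at 49% of the stretch of the path in which the bonds change the electronic energy at B3LYP-D3(BJ)/def2-SVP in the gas phase is 23.8 kcal/mol above the complex of the two partners, with C2-C1 at 1.89 Å (bond order 0.64), N4-N6 at 2.06 Å (0.48).

The point at 49% of that stretch is not the path's end: its energy stands 36.0 kcal/mol above the minimum at the product end of the path. The calculation gives a reaction energy in electronic energy between the minima at the two ends of the path at B3LYP-D3(BJ)/def2-SVP in the gas phase that comes to -12.2 kcal/mol.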